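Two bonds have to be made in `CC(=O)/[CH:9]=[N+:6](/C)[O-:4].CN(C)[CH:7]=[CH2:1]>>CC(=O)[C@@H:9]1[N:6](C)[O:4][C@@H:7](N(C)C)[CH2:1]1`: C9-C1 and O4-C7. No bond has to break outright. The double bond C9-N6 drops to a single bond, and so does the double bond C1-C7. C9 carries the carbonyl group, C1 is the methylene end of the alkene, and C7 carries the dimethylamino group. In the product C9, N6, O4, C7 and C1 make up a ring of five atoms, and N6 and O4 carry no formal charge. As drawn, from left to right, this step is a 1,3-dipolar cycloaddition of a nitrone to an alkene.

The saddle point on this path is endo, with the carbonyl group s-trans to the double bond C9-N6. What number belongs to it? From where is the climb counted, and what becomes of that number when the same structures go to other levels of theory?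

An energy needs its terms before it can be quoted. Unless something else is named, an energy here is an electronic energy at ωB97M-V/def2-TZVP on geometries from B3LYP-D3(BJ)/def2-SVP in the gas phase and a barrier is counted from the separated molecules. With that settled, the saddle point comes out with a 12.0 kcal/mol barrier at ωB97M-V/def2-TZVP//B3LYP-D3(BJ)/def2-SVP in the gas phase, in electronic energy, above the separated molecules.

The path also holds a minimum at its reactant end, the complex of the two partners. What does the climb from that minimum come to? The calculation has a 17.2 kcal/mol barrier at ωB97M-V/def2-TZVP//B3LYP-D3(BJ)/def2-SVP in the gas phase, in electronic energy, above the complex of the two partners. How far apart do the two zeros lie on the geometries' own level? Counted from the complex of the two partners the barrier in electronic energy at B3LYP-D3(BJ)/def2-SVP in the gas phase is 8.0 kcal/mol higher than counted from the separated molecules. The depth of the complex is no sharp number here: in a double-zeta basis close partners borrow each other's basis functions, and that lowers both the complex and the transition state by a few kcal/mol against the separated molecules.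

That leaves the question of the level. The structures now stay fixed, and only the method behind the energy changes. Level after level on the same structures (the saddle point and the minima on both sides, from B3LYP-D3(BJ)/def2-SVP), the barrier in electronic energy above the separated molecules in the gas phase reads 6.6 kcal/mol at B3LYP-D3(BJ)/def2-SVP, 6.0 kcal/mol at B3LYP-D3(BJ)/6-31G(d), 5.5 kcal/mol at PBE0-D3(BJ)/def2-SVP and 12.0 kcal/mol at ωB97M-V/def2-TZVP. How far does the step away from the geometries' own level to the second entry move the value? In electronic energy in the gas phase, the change from B3LYP-D3(BJ)/def2-SVP to B3LYP-D3(BJ)/6-31G(d)//B3LYP-D3(BJ)/def2-SVP moves the barrier, counted from the separated molecules, by 0.6 kcal/mol: the two values count as about the same.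

Where does the step lead?

The step has a -27.0 kcal/mol reaction energy at ωB97M-V/def2-TZVP//B3LYP-D3(BJ)/def2-SVP in the gas phase, in electronic energy, between the minima at the two ends of the path.

The path shows a -17.3 kcal/mol reaction energy at B3LYP-D3(BJ)/def2-SVP in the gas phase, in electronic energy, between the minima at the two ends of the path.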